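The groups on and next to the reacting atoms can be read from the drawing: `CC[C:3](C)=[C:2]=O.CC(C)C=[C:6]=[O:1]>>CC[C@@:3]1(C)[C:2](=O)[O:1]/[C:6]1=C\C(C)C`. As drawn, from left to right, this step is a [2+2] cycloaddition of two ketenes to a 4-alkylidene beta-lactone (the diketene type). The left side holds two ketenes. In the first, `CC[C:3](C)=[C:2]=O`, C3 carries an ethyl and a methyl group and is doubly bonded to C2, whose other double bond goes to an oxygen atom without a label. In the second, `CC(C)C=[C:6]=[O:1]`, C6 is doubly bonded to O1 and also to an unlabelled carbon, which carries one hydrogen and an isopropyl group. The right side holds one molecule, `CC[C@@:3]1(C)[C:2](=O)[O:1]/[C:6]1=C\C(C)C`, built around a four-membered ring. That ring consists of C3, C2, O1 and C6. Two new bonds appear in the product, C3-C6 and C2-O1. C3-C2 drops to a single bond, and C6-O1 drops to a single bond. On the product side, C3 carries four different groups: the ethyl group, the methyl group, C2 and C6. It is drawn with one defined configuration. C2 bears a carbonyl oxygen, O1 links C2 to C6, and C6 bears an exocyclic double bond to the carbon with the isopropyl group. One set of geometries, optimised at B3LYP-D3(BJ)/def2-SVP, serves both levels; the comparison is of electronic energies in the gas phase; each reaction energy is taken between the separate, relaxed molecules of the two sides. For this step the calculation gives a reaction energy of -32.3 kcal/mol at M06-2X/def2-TZVP and of -35.2 kcal/mol at ωB97M-V/def2-TZVP; the shift is -2.9 kcal/mol. In this class, with 134 steps counted, the same change of level shifts the reaction energy by -1.9 kcal/mol in the median, by -2.5 kcal/mol to -1.3 kcal/mol in eight of ten; among those counted, this step lies under that span. As to a further step of the class, take 1.9 kcal/mol off its reaction energy at M06-2X/def2-TZVP to estimate the one at ωB97M-V/def2-TZVP, usually to within 0.6 kcal/mol, that span's farthest reach from its median; it is the shift's spread that the margin measures: how near either level comes to the true value is another matter. This step by the rule: -32.3 kcal/mol less 1.9 kcal/mol comes to -34.2 kcal/mol; at ωB97M-V/def2-TZVP the calculation gives -35.2 kcal/mol; the difference, 1.0 kcal/mol, is outside the margin.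

How often such an estimate holds was counted on some computed cases of the class; for further cases it may hold less often.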